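In `COc1cccc([C:9](=[O:8])[CH:1]=[C:4]=[O:7])c1.C[C:5]#[CH:6]>>COc1cccc(-[c:9]2[o:8][c:5](C)[cH:6][c:4](=[O:7])[cH:1]2)c1`, the carbonyl carbon C9 carries a methoxyphenyl ring and the oxygen O8, and its neighbour C1 bears one hydrogen and is joined to the ketene carbon C4, which carries O7. On the alkyne, C5 bears the methyl group and C6 bears a hydrogen. O8-C5 and C4-C6 are the two bonds that form. The drawn product carries a six-membered ring.

The step drawn here, read from left to right, is a [4+2] cycloaddition of an alpha-oxoketene with an alkyne to a 4H-pyran-4-one.

The forecaster reasoned that alkynes are sluggish cycloaddition partners and that propyne carries no strongly activating group. It expected the climb to the saddle point to be hard for both reasons. The forecaster reasoned that two pi bonds are traded for two sigma bonds and that the high-energy cumulene of the ketene is consumed. It thought that the product ring gains aromatic stabilization. Each of these should add to the energy released on reaction.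

How high is the climb in the calculation? What follows is electronic energy at ωB97M-V/def2-TZVP on geometries from B3LYP-D3(BJ)/def2-SVP in the gas phase wherever nothing else is named, with each barrier counted from the separated molecules. The calculation arrives at a barrier in electronic energy above the separated molecules at ωB97M-V/def2-TZVP//B3LYP-D3(BJ)/def2-SVP in the gas phase that comes to 20.4 kcal/mol. The blind forecast of 27.0 kcal/mol for the barrier in electronic energy above the separated molecules at ωB97M-V/def2-TZVP//B3LYP-D3(BJ)/def2-SVP in the gas phase came out 6.6 kcal/mol too high.

The same saddle point carries other numbers, according to the kind of energy quoted. Zero-point energy is the first correction, and with it the step shows a barrier in electronic energy with zero-point energy above the separated molecules at ωB97M-V/def2-TZVP//B3LYP-D3(BJ)/def2-SVP in the gas phase that comes to 21.3 kcal/mol. The enthalpy of activation is the heat content of the saddle point minus that of the starting molecules, with zero-point and thermal vibrational terms added to the electronic energy. This quantity appears as a barrier in enthalpy above the separated molecules at ωB97M-V/def2-TZVP//B3LYP-D3(BJ)/def2-SVP in the gas phase that comes to 20.7 kcal/mol.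

Four free energies stand beside these, differing in the treatment of low modes and in the standard state. The harmonic treatment yields a barrier in free energy (harmonic, 1 atm) above the separated molecules at ωB97M-V/def2-TZVP//B3LYP-D3(BJ)/def2-SVP in the gas phase that comes to 32.8 kcal/mol. With the low modes treated after Grimme, the step shows a barrier in free energy (low modes after Grimme, 1 atm) above the separated molecules at ωB97M-V/def2-TZVP//B3LYP-D3(BJ)/def2-SVP in the gas phase that comes to 33.3 kcal/mol. Moving to the molar standard state, the harmonic treatment yields a barrier in free energy (harmonic, 1 M) above the separated molecules at ωB97M-V/def2-TZVP//B3LYP-D3(BJ)/def2-SVP in the gas phase that comes to 30.9 kcal/mol. That standard state with the Grimme treatment yields a barrier in free energy (low modes after Grimme, 1 M) above the separated molecules at ωB97M-V/def2-TZVP//B3LYP-D3(BJ)/def2-SVP in the gas phase that comes to 31.4 kcal/mol.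

All of these count from the separated molecules. The other starting point is the complex of the two partners, the minimum at the reactant end of the path. From that minimum the calculation has a barrier in electronic energy above the complex of the two partners at ωB97M-V/def2-TZVP//B3LYP-D3(BJ)/def2-SVP in the gas phase that comes to 24.2 kcal/mol. The free-energy counterpart is a barrier in free energy (low modes after Grimme, 1 M) above the complex of the two partners at ωB97M-V/def2-TZVP//B3LYP-D3(BJ)/def2-SVP in the gas phase that comes to 26.3 kcal/mol.

The distance between the two zeros is a question of its own. Counted from the complex of the two partners the barrier in electronic energy at B3LYP-D3(BJ)/def2-SVP in the gas phase is 5.5 kcal/mol higher than counted from the separated molecules. Keep basis-set superposition in mind: with a double-zeta basis, partners that sit close use each other's basis functions, so the complex and the saddle point both come out a few kcal/mol too low relative to the separated molecules.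

What remains is the far end of the path, the product.

The step closes with a reaction energy of -57.0 kcal/mol in electronic energy between the separate, relaxed molecules of the two sides at ωB97M-V/def2-TZVP//B3LYP-D3(BJ)/def2-SVP in the gas phase. The blind forecast of -62.0 kcal/mol for the reaction energy in electronic energy between the separate, relaxed molecules of the two sides at ωB97M-V/def2-TZVP//B3LYP-D3(BJ)/def2-SVP in the gas phase came out 5.0 kcal/mol too low. The path shows a reaction energy of -53.0 kcal/mol in electronic energy between the minima at the two ends of the path at ωB97M-V/def2-TZVP//B3LYP-D3(BJ)/def2-SVP in the gas phase. The calculation records a reaction energy of -57.5 kcal/mol in electronic energy between the minima at the two ends of the path at B3LYP-D3(BJ)/def2-SVP in the gas phase.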